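`C[c:1]1[n:9][n:3][cH:2][n:6][n:10]1.[CH:7]#[CH:5]>>C[C@@:1]12[N:9]=[N:3][C@@H:2]([N:6]=[N:10]1)[CH:5]=[CH:7]2`

`C[c:1]1[n:9][n:3][cH:2][n:6][n:10]1.c1csc([C:5]#[CH:7])c1>>C[C@:1]12[N:9]=[N:3][C@H:2]([N:6]=[N:10]1)[C:5](c1cccs1)=[CH:7]2`

The two reactions shown share their class: either one, taken from left to right as drawn, is a Diels-Alder reaction of an azine with an alkyne.

A single change separates the two reactions: the hydrogen on C5 of the alkyne in the hydrogen member is a 2-thienyl group in the 2-thienyl member. In each member the left-hand side holds two molecules: the alkyne, whose triple bond joins C7 and C5, and a six-membered ring of four nitrogen and two carbon atoms, in which C1 carries a methyl group. The right-hand side holds one bicyclic molecule with C1 and C2 as its bridgeheads. Two bonds form, C1-C7 and C2-C5; these are the bonds that the right-hand side has and the left-hand side lacks. As drawn, no pair of bonded atoms comes apart; what is gone is bond multiplicity. C7-C5 drops to a double bond. C1-N9, C1-N10, N3-C2 and N6-C2 each drop to a single bond, and N9-N3 and N10-N6 each rise to a double bond. The changed group sits directly on C5, an atom whose bonds change. On the left-hand side C5 is an alkyne carbon; on the right-hand side it is doubly bonded to C7 and singly bonded to C2.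

Two reaction energies within 1.0 kcal/mol of each other are too close to call; otherwise the more negative one is named as the lower; the reaction energies compared are electronic ones, from the single level B3LYP-D3(BJ)/def2-SVP; reactants and products keep their gas-phase structures, and the solvent model is applied to these in a single-point calculation; right-hand side less left-hand side, taken between the separate, relaxed molecules of the two sides: that is either member's reaction energy.

The reaction energies in the gas phase are -41.8 kcal/mol (the hydrogen member) and -40.4 kcal/mol (the 2-thienyl member), so that the hydrogen member lies 1.4 kcal/mol lower.

In a conductor-like polarizable continuum model of toluene, -39.5 kcal/mol is computed as the reaction energy of the hydrogen member, -38.6 kcal/mol as that of the 2-thienyl member, 0.9 kcal/mol from each other: no lower member is named.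

Run the 2-thienyl member's reaction forwards and the hydrogen member's backwards, on paper: the energy of that exchange is the 2-thienyl member's reaction energy less the hydrogen member's.

Between the gas phase and the conductor-like model of toluene the shifts in reaction energy are +2.3 kcal/mol for the hydrogen member, +1.8 kcal/mol for the 2-thienyl member; with its sign, the difference is +1.4 kcal/mol before and +0.9 kcal/mol after the change, 0.5 kcal/mol apart.

In this class, where 100 pairs of 84 reactions are counted, signs aside, the median is 1.9 kcal/mol for a reaction energy's shift and 0.2 kcal/mol for a difference's change, and 0.4 kcal/mol bounds the change in eight pairs out of ten; ranking is possible in the gas phase for 82 pairs: in the conductor-like model of toluene the ranking comes out the same in 78, opposite in none, too close to call in 4; this pair is one of the pairs counted for the class.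

On a further pair from this class, the difference in the gas phase is kept as the estimate in the conductor-like model of toluene, with 0.4 kcal/mol either way covering eight cases out of ten; in 78 of the 82 ranked pairs the lower member stays the same; one reaction energy alone shifts by 1.9 kcal/mol in the median, at least double the 0.2 kcal/mol of a difference; what is measured is the change of medium, not the error of the continuum model.

This pair's own difference changes by 0.5 kcal/mol between the two settings, outside the rule's 0.4 kcal/mol; in the gas phase the lower reaction energy belongs to the hydrogen member; in the conductor-like model of toluene the call is too close.

How often such an estimate holds was counted on some computed cases of the class; for further cases it may hold less often.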